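`COCC[C:4](C)=[O+:6][BH3-:7]`

H7-C4 has to be made and B7-H7 has to be broken in this step: `COCC[C:4](C)=[O+:6][BH3-:7]>>COCC[C@@H:4](C)[O:6][BH2:7]`.

The step drawn here, read from left to right, is a hydride shift from boron to carbon in the Lewis adduct of a borane and a carbonyl compound.

What stands on the left? One molecule: a methyl ketone that bears a methoxyethyl chain, with its carbonyl oxygen O6 bound to boron B7. As drawn, O6 carries a formal positive charge and B7 a formal negative charge. B7 holds three hydrogens, and H7 is one of them.

What stands on the right? Again one molecule: an alkoxyborane, in which O6 is the oxygen of a secondary alkoxy group. This molecule is drawn with no formal charges.

What is new at the carbon? The former H7 is now bound to C4, and H7-C4 is the new bond. C4-O6 drops to a single bond. C4 is a stereocentre on the right, drawn with one configuration.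

What is gone at the boron? B7-H7 is lost, and B7 has two hydrogens on the product side.

Everything here is at B3LYP-D3(BJ)/def2-SVP in the gas phase, the geometries and harmonic frequencies too; a reaction energy here is the product side's energy less the reactant side's, taken between the reactant and the product, each at its lowest located minimum; in this class one molecule becomes another; each species counts as an ideal gas at 1 atm, 298.15 K.

This step has an electronic reaction energy of -32.8 kcal/mol; in free energy it stands at -30.3 kcal/mol: a correction of +2.5 kcal/mol.

Across all classes, over 14,077 computed steps in which one molecule becomes another (none larger than 26 non-hydrogen atoms), the median of the corrections is 0.0 kcal/mol and four in five fall between -1.7 kcal/mol and +2.8 kcal/mol; so a step of no known class is estimated by its electronic reaction energy unchanged, with 2.8 kcal/mol as the margin.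

In this class by itself 253 steps are counted: a median correction of +2.8 kcal/mol, with four in five from +1.7 kcal/mol to +3.7 kcal/mol; the step told here stands inside that range.

The reaction energy in free energy of a further step of this class is estimated by its electronic reaction energy plus 2.8 kcal/mol, the margin being 1.1 kcal/mol (how far that range reaches from its median); neither margin says how accurate a reaction energy is at this level: each measures the spread of the correction.

Here the rule by the count of molecules leaves -32.8 kcal/mol as it stands, and the calculation gives -30.3 kcal/mol: a gap of 2.5 kcal/mol, inside that rule's margin of 2.8 kcal/mol.

With the class known, -32.8 kcal/mol plus 2.8 kcal/mol comes to -30.0 kcal/mol, which leaves 0.3 kcal/mol to the computed -30.3 kcal/mol, inside the class's margin of 1.1 kcal/mol; here the class's rule comes nearer.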